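Problem as set: the six-membered ring compound `CC1CC(=O)NNC1=O` falls apart into `C=CC` and the four-membered ring `O=C1NNC1=O`, written with labels as `C[CH:6]1[C:7](=O)NN[C:9](=O)[CH2:3]1>>C[CH:6]=[CH2:3].O=[C:9]1NN[C:7]1=O`. How high is the barrier of this step, and what is its reaction energy? On the convention of the answer: the level is B3LYP-D3/TZVP in the gas phase and the energies are given in electronic energy, unless something else is named; a barrier is counted from the reactant as the data set optimised it on its own. The energies are the RGD1 data set's own, at B3LYP-D3/TZVP; the set assigned the saddle point to this reaction with a trained classifier and reports no path followed from it at a DFT level; bond orders and charges are ours, at B3LYP-D3(BJ)/def2-SVP on the data set's geometries.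

Solution, from the drawings. In the reactant C6 carries the methyl group and is bonded to the carbonyl carbon C7. C3 is the ring methylene and is bonded to the other carbonyl carbon C9. The two nitrogens sit between C7 and C9 and stay bonded to them on both sides. In the products C6-C7 breaks and C3-C9 breaks, while C7-C9 forms as the new bond that closes the small ring. C6-C3 rises to a double bond in the alkene product. The four reacting atoms C6, C7, C9 and C3 make up a ring of four atoms at the saddle point.

What would one guess from the structures alone? The forecaster reasoned that two carbonyl carbons are electrophilic and should bond poorly to each other. It reasoned that the amide nitrogens stiffen the ring, so that pulling C7 and C9 within bonding distance while stretching the two breaking bonds should be costly. The forecaster thought the methyl group would help the emerging alkene only a little. On the geometry, the forecaster argued that the small ring should be close to closed before the alkene can detach, so it expected a long C3-C9 and an already short C7-C9 at the saddle point. The barrier was expected to exceed that of ordinary pericyclic fragmentations.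

Now the height of the climb. For this case the calculation gives a barrier of 107.3 kcal/mol in electronic energy at B3LYP-D3/TZVP in the gas phase (above the reactant as the data set optimised it on its own). On the barrier, the blind forecast of 78.0 kcal/mol for the barrier in electronic energy at B3LYP-D3/TZVP in the gas phase (above the reactant as the data set optimised it on its own) came out 29.3 kcal/mol too low.

Next question: where do the products stand? The calculation gives a reaction energy of 55.1 kcal/mol in electronic energy at B3LYP-D3/TZVP in the gas phase (between the molecules of the two sides, each as the data set optimised it on its own). For the way back, alkene plus small ring giving the six-membered ring, that leaves a 52.2 kcal/mol reverse barrier in electronic energy at B3LYP-D3/TZVP in the gas phase (above the separate products, each as the data set optimised it on its own).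

Then the geometry of the four-atom ring. The calculated saddle point shows 1.99 Å for C7-C9 and 2.41 Å for C6-C7 and 1.74 Å for C3-C9 at the transition state. On the forming bond, the forecast of 2.05 Å for C7-C9 came out 0.06 Å too long, which counts as a hit. On the breaking bond at the methylene carbon, the forecast of 2.25 Å for C3-C9 came out 0.51 Å too long. Note to self on the two breaking bonds: C6-C7 at the transition state, 2.41 Å, is longer than C3-C9, 1.74 Å.

How far has each bond come? A definition is needed here: by bond order is meant the Wiberg bond order in the IAO basis, by charge the IAO charge, at B3LYP-D3(BJ)/def2-SVP on the data set's geometries. For the two breaking bonds, C6-C7 stands at 86% of its change in bond order at the transition state, and C3-C9 stands at 36% of its change in bond order. For the new bond, C7-C9 stands at 51% of its change in bond order. Comparing the methyl-side break with the others: at the transition state, C3-C9 is less advanced than C6-C7, and at the transition state, C6-C7 is further along than C7-C9. The alkene bond appears as C6-C3 with a bond order of 1.24 at the transition state. As one figure for how evenly the bonds change, the calculation gives a synchronicity of 0.75 at the transition state. Averaged, on average the three forming and breaking bonds stand at 57% of their change in bond order at the transition state, and the saddle point is central.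

Last check, the charges on the two alkene carbons: the calculation puts 0.07 e on C6 at the transition state and -0.30 e on C3.

The answer: a barrier of 107.3 kcal/mol in electronic energy at B3LYP-D3/TZVP in the gas phase (above the reactant as the data set optimised it on its own); a reaction energy of 55.1 kcal/mol in electronic energy at B3LYP-D3/TZVP in the gas phase (between the molecules of the two sides, each as the data set optimised it on its own).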